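Notes to self on a four-centre fragmentation. What the forecaster could see: the drawn structures, the list of bonds that change, the method and the medium. What it could not see: any computed length, bond order, charge or energy.

The reaction is `C=[C:6]([C:9](N)=O)[C:3](C)(C)[OH:4]>>C=[C:6]=[C:3](C)C.N[C:9](=O)[OH:4]`. The reactant `C=[C:6]([C:9](N)=O)[C:3](C)(C)[OH:4]` carries, on the vinylic carbon C6, both the amide carbon C9 and the tertiary carbon C3. C3 bears two methyl groups and the hydroxyl oxygen O4. In the products, O4 sits on C9 in `N[C:9](=O)[OH:4]`, and C3 and C6 are joined by a double bond in `C=[C:6]=[C:3](C)C`. Reading the changes off the drawings: C9-O4 forms, C9-C6 breaks, C3-O4 breaks, and C3-C6 rises to a double bond. O4 has its hydrogen on both sides. The reacting atoms C3, O4, C9 and C6 make a ring of four atoms at the transition state.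

Now the forecast, in brief. The forecaster reasoned that a ring this small would be costly to reach. It reasoned that O4 keeps its hydrogen, so that no proton transfer would help. The forecaster thought the amino group should make C9 a poor target for the lone pair of O4. It reasoned that cleaving a carbon-carbon bond between two trigonal carbons would be expensive without ionic assistance. The forecaster argued that giving up the conjugated acrylamide for a cumulated diene would add to the cost. From all this a very high barrier was expected. For the geometry, the forecaster pictured the hydroxyl group bridging toward C9, and it pictured C9 close to a tetrahedral arrangement. The new bond C9-O4 was expected to be substantially formed, and C9-C6 was expected to be clearly stretched beyond its normal length. The forecaster concluded that the transition state would be late, and it argued this from the energy cost of the step and from the advanced state it expected for the new bond.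

The energies are electronic energies at B3LYP-D3/TZVP in the gas phase, each side as the set optimised it, each molecule on its own: the energies and the saddle point come from the RGD1 data set, which assigned the saddle point to this reaction with a trained classifier and reports no path followed from it at a DFT level. Ours are the bond orders (Wiberg, IAO basis) and the IAO charges, at B3LYP-D3(BJ)/def2-SVP on the set's geometries.

Geometry of the four-membered ring comes before anything else. The bond to check at the start is the new one, and the optimised saddle point has C9-O4 measuring 1.58 Å at the transition state. On that length: the forecast of 1.65 Å for C9-O4 was 0.07 Å too long, which counts as a hit. Next to it in the ring is the carbon-carbon bond that breaks, and the computed structure shows C9-C6 measuring 1.68 Å. The forecast of 1.85 Å for C9-C6 was 0.17 Å too long. The third changing distance in the ring appears as C3-O4 measuring 2.28 Å.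

Bond orders next, for the same ring. The analysis assigns C9-O4 with a bond order of 0.68 and C9-C6 with a bond order of 0.68. For the other pair I note C3-O4 with a bond order of 0.17 and C3-C6 with a bond order of 1.21. Expressed as shares of each bond's change: C9-O4 stands at 66% of its change in bond order, and C9-C6 stands at 30% of its change in bond order. For the carbon-oxygen bond that breaks, C3-O4 stands at 82% of its change in bond order. Worth writing down as well: C3-O4 is further along than C9-C6 at the transition state. Averaging over the ring, on average the three forming and breaking bonds stand at 59% of their change in bond order at the transition state. Where that puts the saddle point between the two sides: the blind forecast that the transition state would be late does not hold: the transition state is central.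

Energies to finish. Between the two sides the calculation has a reaction energy that comes to 26.6 kcal/mol. For the way back there is a 45.4 kcal/mol reverse barrier above the separate products. The forward climb comes out as a 71.9 kcal/mol barrier above the reactant. As for the height, the blind forecast of 75.0 kcal/mol for the barrier was 3.1 kcal/mol too high.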